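The groups at the reacting atoms can be read from the reaction as drawn, `C[C:6](F)=[C:1]=O.C1C[CH:2]=[CH:9]1>>C[C@@:6]1(F)[C:1](=O)[C@@H:9]2CC[C@H:2]12`. The step drawn here, read from left to right, is a [2+2] cycloaddition of a ketene with an alkene to a cyclobutanone. In the ketene `C[C:6](F)=[C:1]=O`, C6 carries a methyl group and a fluorine atom and is doubly bonded to C1. C1 carries no hydrogen; its only partners are C6 and the oxygen, and it is doubly bonded to each. In the cyclobutene `[CH:2]1=[CH:9]CC1`, C2 and C9 are joined by the double bond, and each carries one hydrogen and one ring methylene group. These two methylene groups are bonded to each other and close a four-membered ring. The alkene carbons bear no substituent outside that ring. As drawn, C2 and C9 carry the same groups, so exchanging the two labels leaves the constitution of the product unchanged.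

Two bonds form. C6-C2 joins the carbon bearing the methyl group and the fluorine to one alkene carbon, and C1-C9 joins the carbonyl carbon to the other. C6-C1 drops to a single bond, and C9-C2 drops to a single bond. No hydrogen changes its atom, and C1 keeps its oxygen.

The product has a new four-membered ring of C6, C1, C9 and C2, which shares the C9-C2 bond with the ring of the cyclobutene. C6 now bears the methyl group, the fluorine, C1 and C2; C1 is a ketone carbon between C6 and C9; C2 and C9 each retain their hydrogen and methylene group. The drawing fixes the configuration at C6, C9 and C2.

Electronic energies in the gas phase, barriers from the separated molecules; both levels on geometries from B3LYP-D3(BJ)/def2-SVP. The barrier of this step: 13.7 kcal/mol at B3LYP/def2-SVP; 8.0 kcal/mol at B3LYP-D3(BJ)/def2-SVP; the move, -5.7 kcal/mol. The class's own record, 86 steps computed alike: a median move of -6.1 kcal/mol, eight of ten from -7.0 kcal/mol to -5.3 kcal/mol: this step lies inside that span. For a next step of this class computed alike: add the class's median to the barrier at B3LYP/def2-SVP and allow for 0.9 kcal/mol: so near the sum came to the barrier at B3LYP-D3(BJ)/def2-SVP in eight of ten or more of these steps. Tried on this step: 7.6 kcal/mol expected, 8.0 kcal/mol found at B3LYP-D3(BJ)/def2-SVP: off by 0.4 kcal/mol, inside the allowance.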